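Read from the drawing, the step is `C[C@@H:6]1[CH:8]=[C:5](Oc2ccccc2)[CH2:2][C:4](=O)[O:1]1>>C/[CH:6]=[CH:8]/[C:5](Oc1ccccc1)=[CH2:2].O=[C:4]=[O:1]`.

As drawn, from left to right, this step is a retro-hetero-Diels-Alder loss of carbon dioxide from a 3,6-dihydro-2-pyranone to a diene.

Which groups sit on or next to the reacting atoms? The reactant is a cyclic ester with six ring atoms and one ring double bond. C4 is the carbonyl carbon of the ester, and O1 is its ring oxygen. C2 is a ring methylene group next to that carbonyl carbon. C5, the neighbour of C2 on the far side, carries a phenoxy group. C6, bonded to the ring oxygen, carries a methyl group and is the stereocentre of the molecule.

What stands on the product side? Two molecules stand there, carbon dioxide and an open-chain diene. The carbon dioxide is made of C4 with O1 and the carbonyl oxygen of the ester. The diene runs from a methylene end at C2 through C5 and C8 to C6, and its double bond at C6 is drawn trans. C6 is a stereocentre no longer, and the phenoxy group now stands on a diene carbon.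

Which bonds are gone? Two bonds break, C2-C4 and C6-O1, and the ring is gone with them.

Which bonds are new? No two atoms become bonded that were apart in the reactant. C2-C5 rises to a double bond, C8-C6 rises to a double bond, and O1-C4 rises to a double bond. C5-C8 drops to a single bond.

The class is one in which one molecule becomes two; the two reaction energies told here are taken between the separate, relaxed molecules of the two sides, as the product side's energy less the reactant side's; the geometries, the harmonic frequencies and the energies all come from one level, B3LYP-D3(BJ)/def2-SVP in the gas phase; free energies are for ideal gases at 298.15 K, each species at 1 atm. This step's reaction energy: 2.6 kcal/mol in electronic energy, -12.1 kcal/mol in free energy; the correction is -14.7 kcal/mol. One molecule ends as two, so vibration has turned into free motion: the entropy term alone comes to -12.2 kcal/mol; zero-point energy and thermal enthalpy make up the other -2.5 kcal/mol of the correction. For the 8,144 computed steps of whatever class in which one molecule becomes two, the largest with 24 non-hydrogen atoms, around a median of -15.1 kcal/mol, four in five of the corrections lie from -17.1 kcal/mol to -13.3 kcal/mol; for a similar step of a class not counted here: take 15.1 kcal/mol off its electronic reaction energy; margin 2.0 kcal/mol. That margin comes from the steps counted, most of which lose a small molecule, and does not hold for every class: many steps that split a molecule take off about 18 kcal/mol. Among 492 counted steps of this class the median correction is -14.5 kcal/mol; -15.2 kcal/mol to -13.7 kcal/mol holds four in five; this step's own correction lies inside that range. The reaction energy in free energy of a further step of this class is estimated by its electronic reaction energy less 14.5 kcal/mol, the margin being 0.8 kcal/mol, as far as that range reaches from the median; a margin here is on the correction alone, not on the reaction energy's own accuracy. The coarser rule, worked on this step, gives -12.5 kcal/mol where the calculation has -12.1 kcal/mol: 0.4 kcal/mol apart, inside the coarser rule's margin of 2.0 kcal/mol. The class's rule on this step: 2.6 kcal/mol less 14.5 kcal/mol gives -11.9 kcal/mol, 0.2 kcal/mol from the computed -12.1 kcal/mol, inside the class's margin of 0.8 kcal/mol; the nearer estimate is the class's.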